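The forecaster thought at once of an acyl azide giving up dinitrogen while an alkyl group moves over to nitrogen. The starting material is `CC(C)C[C@@H:9](C)[C:6](=O)[N:7]=[N+:8]=[N-:2]`, and what comes out is `CC(C)C[C@@H:9](C)[N:7]=[C:6]=O` plus `[N:8]#[N:2]`. Reading the drawn structures, C9 is the carbon that carries a methyl group and an isobutyl group, C6 is the carbonyl carbon, and N7 is the azide nitrogen attached to it. C9-C6 breaks, C9-N7 forms, and N7-N8 breaks, which sets N8 and N2 free as a molecule of their own.

The forecaster reasoned that the three changes would happen in one go, as a shift of C9 from C6 to the neighbouring N7. It thought that a branched secondary carbon should be a good migrating group, since it could carry the partial positive character expected to build up while it bridges the two atoms. The nitrogen-nitrogen bond was expected to be partly stretched at the top of the hill but still there. The carbon-carbon bond was expected to be clearly stretched as well. The forecaster pictured the migrating carbon roughly midway between its old and its new partner, and it concluded that the transition state would be central. For the height of the hill, the forecaster assumed the usual size for rearrangements of this type, and it expected the good migrating group to help.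

Now to the optimised saddle point, which has a single imaginary frequency of 553i cm-1. The bond that lets the dinitrogen go is the natural place to start looking. In the starting azide the calculation has N7-N8 at 1.24 Å at the reactant end of the path, and at the top it has N7-N8 at 1.79 Å at the transition state. For this length, the forecast of 1.55 Å for N7-N8 is 0.24 Å shorter than the calculated value.

Next comes the bond that ties the migrating carbon to the carbonyl group. The path begins with C9-C6 at 1.52 Å at the reactant end of the path, and the saddle point shows C9-C6 at 1.60 Å at the transition state. The forecast of 1.95 Å for C9-C6 is 0.35 Å longer than the calculated value. The new bond to nitrogen is still open at this point: the geometry has C9-N7 at 2.20 Å, against C9-N7 at 1.45 Å at the product end of the path.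

Lengths tell only part of how far a bond has come, and bond orders tell the rest. A word on definitions: the charges are IAO charges and the bond orders are of Wiberg's kind, in the IAO basis, at B3LYP-D3(BJ)/def2-SVP. By that yardstick, N7-N8 has covered 66% of the way to its product bond order at the transition state. For the migrating carbon's old bond, C9-C6 has covered 21% of the way to its product bond order, and for its new one, C9-N7 has covered 15% of the way to its product bond order. Set side by side, the bond order of C9-C6 at the transition state, 0.76, is larger than that of N7-N8, 0.49. The motion at the saddle point can be asked the same question: of the stretching of the three forming and breaking bonds in the imaginary mode, N7-N8 makes up 75%. As for the sequence, along the path C9-C6 lags behind N7-N8, and along the path C9-N7 lags behind N7-N8; all the same, the path has a single stage. Averaging over the bonds, on average the three forming and breaking bonds stand at 34% of their change in bond order at the transition state. On where that puts the saddle point: the blind forecast that the transition state would be central does not hold: the saddle point is early.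

What remains is the energy. The convention comes before the numbers: the level is B3LYP-D3(BJ)/def2-TZVP//B3LYP-D3(BJ)/def2-SVP in the gas phase and the energies are given in electronic energy, unless something else is named; a barrier is counted from the reactant at its lowest located minimum. The overall change is a reaction energy of -50.0 kcal/mol in electronic energy between the separate, relaxed molecules of the two sides at B3LYP-D3(BJ)/def2-TZVP//B3LYP-D3(BJ)/def2-SVP in the gas phase. A chemist choosing a solvent will want to know what the medium does to the hill. In the calculation, going from the gas phase to the SMD (solvation model based on density) continuum model of toluene at B3LYP-D3(BJ)/def2-SVP, in electronic energy, moves the barrier, counted from the reactant at its lowest located minimum, by 0.1 kcal/mol, which counts as about the same. For the polar choice, going from the gas phase to a conductor-like polarizable continuum model of acetonitrile at B3LYP-D3(BJ)/def2-SVP, in electronic energy, lowers the barrier, counted from the reactant at its lowest located minimum, by 1.2 kcal/mol. The choice of functional also matters to the number, and one alternative yields a 31.1 kcal/mol barrier in electronic energy above the reactant at its lowest located minimum at ωB97X-D/def2-TZVP//B3LYP-D3(BJ)/def2-SVP in the gas phase. The reference treatment arrives at a 28.3 kcal/mol barrier in electronic energy above the reactant at its lowest located minimum at B3LYP-D3(BJ)/def2-TZVP//B3LYP-D3(BJ)/def2-SVP in the gas phase. Against that figure, the blind forecast of 27.0 kcal/mol for the barrier in electronic energy above the reactant at its lowest located minimum at B3LYP-D3(BJ)/def2-TZVP//B3LYP-D3(BJ)/def2-SVP in the gas phase lies 1.3 kcal/mol under the calculated value and counts as a hit.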